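`CO[C:1]1=[C:9](Cl)[CH2:6][S:3](=O)(=O)[CH2:8]1>>CO[C:1]([C:9](Cl)=[CH2:6])=[CH2:8].O=[S:3]=O`

`CO[C:1]1=[C:9](C2OCCO2)[CH2:6][S:3](=O)(=O)[CH2:8]1>>CO[C:1]([C:9](C1OCCO1)=[CH2:6])=[CH2:8].O=[S:3]=O`

As drawn, from left to right, either reaction is a cheletropic loss of sulfur dioxide from a 3-sulfolene to a diene.

The single change between the two structures is the group on C9: a chlorine atom in the chloro member, a 1,3-dioxolan-2-yl group in the 1,3-dioxolan-2-yl member. That group is a saturated ring of five atoms, two of them oxygen, attached through the carbon that lies between the two oxygen atoms. Each reactant is itself a five-membered ring of one sulfur and four carbon atoms. In it, S3 carries two oxygen atoms and is bonded to the methylene carbons C6 and C8, while C1 and C9 share the ring double bond, and C1 bears a methoxy group in both members. The two bonds that break are C6-S3 and C8-S3. No new bond joins atoms that stand apart in the reactant. C6-C9 and C1-C8 each rise to a double bond, and C9-C1 drops to a single bond. C9 neither gains nor loses a bonded partner, and it lies next to C6, which loses its bond to S3. The products are sulfur dioxide and an open-chain diene whose chain runs C6, C9, C1, C8, each substituent staying on its atom.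

No lower barrier is named where the two lie within 1.0 kcal/mol; the energies at both levels rest on the geometries optimised at B3LYP-D3(BJ)/def2-SVP; for either member a barrier is the height above the reactant at its lowest located minimum; every barrier below is an electronic energy in the gas phase.

The chloro member's barrier stands at 19.2 kcal/mol and the 1,3-dioxolan-2-yl member's at 17.0 kcal/mol at B3LYP-D3(BJ)/def2-SVP: the 1,3-dioxolan-2-yl member has the lower barrier, by 2.2 kcal/mol.

At ωB97M-V/def2-TZVP one finds a barrier of 32.1 kcal/mol for the chloro member and of 32.1 kcal/mol for the 1,3-dioxolan-2-yl member, alike to the tenth and so too close to call.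

Set against B3LYP-D3(BJ)/def2-SVP, ωB97M-V/def2-TZVP moves the chloro member's barrier by +12.9 kcal/mol and the 1,3-dioxolan-2-yl member's by +15.1 kcal/mol; the gap, the 1,3-dioxolan-2-yl member's barrier less the chloro member's, goes from -2.2 kcal/mol to 0.0 kcal/mol: a move of 2.2 kcal/mol.

Among 397 counted pairs that 293 reactions of the class form, the same change of level moves a barrier by 13.9 kcal/mol in the median and a pair's gap by 0.6 kcal/mol, sizes without sign; eight of ten gaps move by 1.1 kcal/mol or less; counted over the 225 pairs whose gap is called at B3LYP-D3(BJ)/def2-SVP: the same order at ωB97M-V/def2-TZVP in 188, the other order in none, too close to call in 37; the count takes in this pair too.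

With a further pair of the class in view, the gap at B3LYP-D3(BJ)/def2-SVP stands for the gap at ωB97M-V/def2-TZVP, give or take 1.1 kcal/mol in eight cases of ten; a single barrier is another matter: its median move, 13.9 kcal/mol, is at least twice the gap's, 0.6 kcal/mol; what is counted is what the change of level does to a pair's gap, not the error of either level.

This pair's gap moves by 2.2 kcal/mol, beyond the allowance of 1.1 kcal/mol; the order of the two is called at B3LYP-D3(BJ)/def2-SVP and too close to call at ωB97M-V/def2-TZVP.

How often such an estimate holds was counted on some computed cases of the class; for further cases it may hold less often.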